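In the azide `Clc1ccc([N:7]=[N+:3]=[N-:6])cc1` the chlorophenyl ring sits on N7, N3 is the central nitrogen, and N6 is the terminal nitrogen with no substituent. In the alkene `O=[N+]([O-])[CH:1]=[CH2:9]` the nitro group sits on C1, and C9 is a methylene end with two hydrogens. The step as drawn is `Clc1ccc([N:7]=[N+:3]=[N-:6])cc1.O=[N+]([O-])[CH:1]=[CH2:9]>>O=[N+]([O-])[C@@H:1]1[N:6]=[N:3][N:7](c2ccc(Cl)cc2)[CH2:9]1`. As drawn, from left to right, this step is a 1,3-dipolar cycloaddition of an azide to an alkene. Two bonds form, N7-C9 and N6-C1, and C9-C1 and N7-N3 each drop to a single bond. The product carries a ring of five atoms, with the nitro group on a ring carbon and the chlorophenyl ring on a ring nitrogen.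

One saddle point lies between the two ends of this step, and it can be quoted as several numbers. How high does the barrier stand in bare electronic energy? What becomes of that number when each further kind of energy takes its place? And from which starting point is the count made?

Here the level is ωB97M-V/def2-TZVP//B3LYP-D3(BJ)/def2-SVP in the gas phase, energies are told in electronic energy and a barrier is measured from the separated molecules, save where something else is named. On that footing the calculation gives a barrier of 15.3 kcal/mol in electronic energy above the separated molecules at ωB97M-V/def2-TZVP//B3LYP-D3(BJ)/def2-SVP in the gas phase. Zero-point energy is the first correction to the bare electronic energy, and with it the step shows a barrier of 16.4 kcal/mol in electronic energy with zero-point energy above the separated molecules at ωB97M-V/def2-TZVP//B3LYP-D3(BJ)/def2-SVP in the gas phase. Enthalpy comes next, with a barrier of 15.8 kcal/mol in enthalpy above the separated molecules at ωB97M-V/def2-TZVP//B3LYP-D3(BJ)/def2-SVP in the gas phase. Free energy is the next stop, where the step shows a barrier of 28.9 kcal/mol in free energy (harmonic, 1 atm) above the separated molecules at ωB97M-V/def2-TZVP//B3LYP-D3(BJ)/def2-SVP in the gas phase. The treatment of low modes after Grimme gives each vibration an entropy between that of a harmonic oscillator and that of a free rotor, closer to the rotor the softer the vibration, while zero-point energy and enthalpy stay harmonic. That treatment gives the step a barrier of 30.0 kcal/mol in free energy (low modes after Grimme, 1 atm) above the separated molecules at ωB97M-V/def2-TZVP//B3LYP-D3(BJ)/def2-SVP in the gas phase. The remaining choice is the standard state, and there the two free energies stand at a barrier of 27.0 kcal/mol in free energy (harmonic, 1 M) above the separated molecules at ωB97M-V/def2-TZVP//B3LYP-D3(BJ)/def2-SVP in the gas phase and a barrier of 28.1 kcal/mol in free energy (low modes after Grimme, 1 M) above the separated molecules at ωB97M-V/def2-TZVP//B3LYP-D3(BJ)/def2-SVP in the gas phase.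

All of these numbers start from the separated molecules. Where else can the count start? The two partners also form a complex, and this complex is the minimum at the reactant end of the path. Counted from the complex of the two partners the barrier in electronic energy at B3LYP-D3(BJ)/def2-SVP in the gas phase is 6.6 kcal/mol higher than counted from the separated molecules. One caution: in a basis of this size each partner borrows the other's basis functions once the two are close, which lowers the complex and the transition state by a few kcal/mol against the separated molecules (basis-set superposition). In electronic energy the step shows a barrier of 20.0 kcal/mol in electronic energy above the complex of the two partners at ωB97M-V/def2-TZVP//B3LYP-D3(BJ)/def2-SVP in the gas phase. The free energies stand at a barrier of 23.0 kcal/mol in free energy (harmonic, 1 atm) above the complex of the two partners at ωB97M-V/def2-TZVP//B3LYP-D3(BJ)/def2-SVP in the gas phase and a barrier of 22.1 kcal/mol in free energy (low modes after Grimme, 1 atm) above the complex of the two partners at ωB97M-V/def2-TZVP//B3LYP-D3(BJ)/def2-SVP in the gas phase.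

What remains is where the step leads, from the complex to the ring product. The path shows a reaction energy that comes to -20.1 kcal/mol in electronic energy between the minima at the two ends of the path at B3LYP-D3(BJ)/def2-SVP in the gas phase. The step shows a reaction energy that comes to -24.3 kcal/mol in electronic energy between the minima at the two ends of the path at ωB97M-V/def2-TZVP//B3LYP-D3(BJ)/def2-SVP in the gas phase.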